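Let us start from what is drawn. The amino member is `N[O:9][C:8](=[O:6])/[C:2](N)=[CH:3]\N`, the methyl member is `C/[CH:3]=[C:2](/N)[C:8](=[O:6])[O:9]N`. In both, C8 is the ester carbon, bonded to the carbonyl oxygen O6, to the ester oxygen O9 and to C2. C2 carries an amino group and is double-bonded to C3. The one thing we change is the group on C3: an amino group in one member, a methyl group in the other.

What has to happen? For the amino member we write `N[O:9][C:8](=[O:6])/[C:2](N)=[CH:3]\N>>N[O:9][CH:3](N)[C:2](N)=[C:8]=[O:6]`. C3-O9 forms and C8-O9 breaks, and O9 takes its own amino group along. The reacting atoms C3, C2, C8 and O9 make a ring of four atoms at the transition state. The varied group stands directly on C3, an atom that receives a new bond.

Our questions are these. How high is each barrier? What charge sits on C3 and on O9? How far have the two bonds come at each transition state? Where does each step end?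

A word on conventions before any energy: what follows is electronic energy at ωB97M-V/def2-TZVP on geometries from B3LYP-D3(BJ)/def2-SVP in the gas phase wherever nothing else is named, with each barrier counted from the minimum at the reactant end of the path. The calculation finds that going from the methyl member to the amino member lowers the barrier in electronic energy above the minimum at the reactant end of the path at ωB97M-V/def2-TZVP//B3LYP-D3(BJ)/def2-SVP in the gas phase by 11.4 kcal/mol, from 62.5 kcal/mol to 51.1 kcal/mol.

Now we look at the transition states, and for that bond orders are Wiberg bond orders in the IAO basis and charges are IAO charges, at B3LYP-D3(BJ)/def2-SVP. The group stands on C3. We ask about C3 and its new partner O9. The calculation finds that the charge on C3 at the transition state of the amino member, 0.18 e, is more positive than that at the transition state of the methyl member, 0.11 e. On the migrating oxygen, the charge on O9 at the transition state of the methyl member, -0.25 e, is more positive than that at the transition state of the amino member, -0.30 e. Elsewhere, the two members are about the same in the charge on C8 and the synchronicity, all at the transition state.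

Next, the two bonds to O9. By the computed bond orders, at the transition state of the amino member, C3-O9 and C8-O9 are about equally far along. As for position along the path, the transition state of the amino member is early, while the transition state of the methyl member is central. Averaged over both bonds, the mean share of their change in bond order that the two forming and breaking bonds have made at the transition state of the methyl member, 48%, is larger than that at the transition state of the amino member, 36%.

At the product end, the calculation finds that the reaction energy in electronic energy between the minima at the two ends of the path at ωB97M-V/def2-TZVP//B3LYP-D3(BJ)/def2-SVP in the gas phase for the amino member, 33.2 kcal/mol, is higher than that for the methyl member, 29.7 kcal/mol.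

Which mean share of bond change goes with which barrier in this pair?

In this pair the lower barrier in electronic energy above the minimum at the reactant end of the path at ωB97M-V/def2-TZVP//B3LYP-D3(BJ)/def2-SVP in the gas phase goes with the smaller mean share of their change in bond order that the two forming and breaking bonds have made at the transition state.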